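`C=[C:6]1[C-:1](C)/[N+:7]1=[N:3]/C`

Bonds N7-C6 and C1-C6 are the two to settle in `C=[C:6]1[C-:1](C)/[N+:7]1=[N:3]/C>>C=[C:6]=[C:1](C)/[N:7]=[N:3]/C`: which has to be broken, and which has to be made up?

The steps of one class all share one pattern of changing bonds between the same elements; in this step a carbon-nitrogen bond breaks and a carbon-carbon single bond becomes a double bond; the members are steps that start from one molecule, taken from a public data set and computed anew. The class takes in which changing bonds share an atom and leaves out all else in a structure; in size the members go up to 10 non-hydrogen atoms.

What is the starting molecule? It is a three-membered ring of C6, C1 and N7. C6 bears an exocyclic methylene group through a double bond. C1 bears a methyl group. N7 stands in a double bond to N3, which lies outside the ring and bears a methyl group of its own.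

Where do the formal charges stand as drawn? The negative charge is on C1 and the positive charge is on N7, and these two atoms are neighbours in the ring.

Which bond is lost, and which one gains? N7-C6 breaks, and the ring opens at that bond. C1-C6 rises to a double bond.

What is new in the product? It is an open chain with no formal charges. C6 now bears two double bonds, one to its methylene carbon and one to C1. N7 now has two neighbours, C1 and N3.

One level throughout, B3LYP-D3(BJ)/def2-SVP, gas phase, geometries and harmonic frequencies included; in this class one molecule passes through the saddle point; each barrier is taken from the minimum at the reactant end of the path. The zero-point energy is the vibrational energy left at absolute zero; the saddle point's share less the starting point's is added to the electronic barrier. The electronic barrier of this step, 8.0 kcal/mol, becomes 6.7 kcal/mol with zero-point energy: the correction amounts to -1.3 kcal/mol. 74 of this class's steps give a median correction of -1.1 kcal/mol; their middle four fifths span -1.4 kcal/mol to -0.7 kcal/mol; the step told here lies inside that range. An estimate for a further step of the class: its electronic barrier with 1.1 kcal/mol taken off, give or take 0.4 kcal/mol; at least four counted steps in five bear that out. Checked on this step itself: 6.9 kcal/mol from the rule, 6.7 kcal/mol from the calculation, a distance of 0.2 kcal/mol, inside the margin.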